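Notes to self on this fragmentation, written so I can rerun the reasoning later. What the forecaster could see: the drawn structures, the list of bonds that change, the method, the medium and the question. What it could not see: any number of the calculation, so no energy, no distance and no bond order.

The step as drawn: `C/C(OC(C)(C)C)=[C:5]1/[CH2:2][C:3](=O)[O:8]1>>CC(OC(C)(C)C)=[C:5]=[O:8].O=[C:3]=[CH2:2]`.

As drawn, from left to right, this step is a [2+2] cycloreversion of a 4-alkylidene beta-lactone to two ketenes.

First, read the drawing. The ring has four atoms, and going round it they are C5, C2, C3 and O8. C2 is a methylene. C3 carries the carbonyl oxygen, and that oxygen stays on C3. C5 carries the exocyclic double bond to a carbon that bears a methyl group and a tert-butoxy group, and none of these substituents is touched as drawn. C2-C5 and C3-O8 break. C2-C3 rises to a double bond, and O8-C5 rises to a double bond. The two halves of the ring leave as the parent ketene `C=C=O` and the substituted ketene `CC(=C=O)OC(C)(C)C`.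

Now the forecast, in order. The forecaster reasoned that the ring carbon-oxygen bond would be polarized and weak, and that electrons of the exocyclic double bond could shift toward O8. The tert-butoxy group should assist that shift by pushing electron density into the double bond. The forecaster expected both ring bonds to be considerably stretched at the transition state, with C3-O8 the longer of the two. It judged that the products would lie well above the reactant. Products that high should give a transition state that looks like them, with substantially separated fragments and partly flattened ketene units. The forecaster concluded that the saddle point would be late. For the barrier the forecaster reasoned from the two breaking bonds and from partial compensation by the alkoxy group. It inferred a single figure from those two things.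

On to the calculation. The saddle point has a single imaginary frequency of 268i cm-1, and the path has a single stage.

Start with the ring bond between the methylene and C5. The optimised structures take it from a C2-C5 distance of 1.50 Å at the reactant end of the path to a C2-C5 distance of 1.58 Å at the transition state. The forecast of 2.05 Å for C2-C5 is 0.47 Å longer than the calculated value.

Then the carbon-oxygen side of the ring. Here the path runs from a C3-O8 distance of 1.39 Å at the reactant end of the path to a C3-O8 distance of 2.42 Å at the transition state. The forecast of 2.15 Å for C3-O8 is 0.27 Å shorter than the calculated value.

How far has each bond travelled at the saddle point? For everything on that question, charges are IAO charges and bond orders are Wiberg bond orders in the IAO basis, at B3LYP-D3(BJ)/def2-SVP. The two breaking bonds stand at a bond order of 0.79 for C2-C5 at the transition state and a bond order of 0.17 for C3-O8. Inside the two emerging ketene units the same structure shows a bond order of 1.15 for C2-C3 and a bond order of 1.39 for O8-C5. Put as progress, C2-C5 has made 21% of its change in bond order, and C3-O8 has made 83% of its change in bond order. The two breaking bonds have made 52% of their change in bond order on average.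

The blind forecast that the transition state would be late does not hold: the saddle point is central.

On the sequence, along the path C3-O8 changes before C2-C5. Next, the motion across the saddle point: of the stretching of the two breaking bonds in the imaginary mode, C3-O8 makes up 94%.

What do the ring atoms do with their charge on the way up? The ring oxygen goes from a charge of -0.34 e on O8 at the reactant end of the path to a charge of -0.57 e on O8 at the transition state. Its neighbour in the substituted ketene goes from a charge of 0.14 e on C5 at the reactant end of the path to a charge of 0.23 e on C5 at the transition state. The methylene end goes from a charge of -0.33 e on C2 at the reactant end of the path to a charge of -0.31 e on C2 at the transition state. The carbonyl carbon goes from a charge of 0.53 e on C3 at the reactant end of the path to a charge of 0.52 e on C3 at the transition state.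

Last question: how high is all this? Before any energy, the convention: barriers are counted from the reactant at its lowest located minimum; unless something else is named they are given in electronic energy, in the gas phase, at PBE0-D3(BJ)/def2-TZVP//B3LYP-D3(BJ)/def2-SVP. The balance of the step is a reaction energy in electronic energy between the separate, relaxed molecules of the two sides at PBE0-D3(BJ)/def2-TZVP//B3LYP-D3(BJ)/def2-SVP in the gas phase that comes to 39.2 kcal/mol. The climb to the saddle point comes out as a 49.9 kcal/mol barrier in electronic energy above the reactant at its lowest located minimum at PBE0-D3(BJ)/def2-TZVP//B3LYP-D3(BJ)/def2-SVP in the gas phase. The blind forecast of 43.0 kcal/mol for the barrier in electronic energy above the reactant at its lowest located minimum at PBE0-D3(BJ)/def2-TZVP//B3LYP-D3(BJ)/def2-SVP in the gas phase lies 6.9 kcal/mol under the calculated value.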